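Someone handed only the drawings of these two molecules can say which atoms are joined and nothing about energies. Partner A is `[BH3-:3][NH3+:4]`, which bears H4, B3, N4 and H3, and partner B is `C/[N:5]=[CH:8]/c1ccccc1Cl`, which bears N5 and C8. The forecaster could see the structures, the bonds that change, the level and the medium, and it saw no energy, no length and no charge from the calculation. In partner A, H4 sits on N4 and H3 sits on B3, and boron and nitrogen are joined directly. In partner B, C8 and N5 share a double bond, with a methyl group on N5 and a chlorine-bearing benzene ring on C8. In this step H4-N5 and H3-C8 form, H4-N4 and B3-H3 break, and C8-N5 drops to a single bond.

The forecaster reasoned that boron would hand H3 to C8 as a hydride and that H4 would leave N4 as a proton bound for N5. It reasoned that both transfers would run through one cyclic arrangement. The forecaster thought that conjugation of the ring with the double bond would make the pi bond dearer to break. It thought that the chlorine would partly offset this by making C8 a better target for the hydride. The forecaster argued that the two transfers would assist one another and that a large build-up of charge would be avoided. It judged the barrier from these points. The forecaster expected B3-H3 to be stretched beyond its normal length and to remain unbroken at the saddle point. It argued that the methyl group would make N5 a better proton acceptor and that H4 should therefore sit roughly midway between the two nitrogens. The forecaster concluded that both moving hydrogens would be about halfway across and that the transition state would be central.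

The frontier orbitals of the two molecules give a first look at how they meet. The gap from the HOMO of partner A to the LUMO of partner B at B3LYP-D3(BJ)/def2-SVP, 5.8 eV, is smaller than the gap from the HOMO of partner B to the LUMO of partner A at B3LYP-D3(BJ)/def2-SVP, 6.9 eV. Energies come next. Unless something else is named, an energy here is an electronic energy at ωB97M-V/def2-TZVP on geometries from B3LYP-D3(BJ)/def2-SVP in the gas phase, and a barrier is counted from the complex of the two partners. The path has a single stage. Reaching the saddle point costs each partner some distortion and brings an interaction between them: the 32.4 kcal/mol of electronic energy to distort partner A, the 8.2 kcal/mol of electronic energy to distort partner B and the electronic interaction energy of -34.8 kcal/mol between them add up to the barrier of 5.8 kcal/mol in electronic energy above the separated molecules at B3LYP-D3(BJ)/def2-SVP in the gas phase. The step itself faces a barrier in electronic energy above the complex of the two partners at ωB97M-V/def2-TZVP//B3LYP-D3(BJ)/def2-SVP in the gas phase that comes to 21.9 kcal/mol. The blind forecast of 22.0 kcal/mol for the barrier in electronic energy above the complex of the two partners at ωB97M-V/def2-TZVP//B3LYP-D3(BJ)/def2-SVP in the gas phase came out 0.1 kcal/mol too high, which counts as a hit. The same path ends with a reaction energy of -21.8 kcal/mol in electronic energy between the minima at the two ends of the path at ωB97M-V/def2-TZVP//B3LYP-D3(BJ)/def2-SVP in the gas phase.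

Now the geometry of the saddle point. H4 begins bound to N4, with H4-N4 measuring 1.04 Å at the reactant end of the path. The optimised structure then has H4-N4 measuring 1.29 Å at the transition state and H4-N5 measuring 1.29 Å. The forecast of 1.40 Å for H4-N5 came out 0.11 Å too long, which counts as a hit. On the boron side, the calculation starts from B3-H3 measuring 1.23 Å at the reactant end of the path and arrives at B3-H3 measuring 1.33 Å at the transition state. The forecast of 1.40 Å for B3-H3 came out 0.07 Å too long, which counts as a hit. At the carbon end comes H3-C8 measuring 1.62 Å, set against H3-C8 measuring 1.11 Å at the product end of the path.

For the bonding at the saddle point, the charges are IAO charges and the bond orders are of Wiberg's kind, in the IAO basis, at B3LYP-D3(BJ)/def2-SVP. The bonds between the heavy atoms show a bond order of 1.46 for C8-N5 at the transition state and a bond order of 0.94 for B3-N4. Around H4, H4-N5 has covered 44% of the way to its product bond order, and H4-N4 has covered 44% of the way to its product bond order. Around H3, H3-C8 has covered 29% of the way to its product bond order, and B3-H3 has covered 35% of the way to its product bond order. The four forming and breaking bonds have made 38% of their change in bond order on average. The blind forecast that the transition state would be central does not hold: the saddle point is early.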